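The first reactant, `C[C:8](=[O:1])O`, carries a methyl group and a hydroxyl group on its carbonyl carbon C8, which is doubly bonded to O1. The second reactant, `[H]/[N:3]=[CH:9]/C`, has a methyl group and a hydrogen on C9, which is doubly bonded to N3, and N3 bears one hydrogen. In the product `C[C@H:9]1[NH:3][O:1][C@:8]1(C)O` these four atoms make up a four-membered ring. Two new bonds are needed for it: C8-C9 forms between the two carbons, and O1-N3 forms between the two heteroatoms. As drawn, C8-O1 drops to a single bond and C9-N3 drops to a single bond. C8 ends with four single bonds, to its methyl group, its hydroxyl group, O1 and C9.

What would one expect from these structures alone? The forecaster reasoned that both carbons are the electrophilic ends of their double bonds and that both heteroatoms carry lone pairs. To the forecaster neither new bond could arise from a natural pairing of a nucleophilic with an electrophilic end. The forecaster concluded that a four-centre closure through one saddle point was the only way open, and it reasoned that such a closure of two planar double bonds would be orbitally disfavoured. The forecaster judged the ring product to be a costly one, with a weak bond between nitrogen and oxygen, and it expected a very high barrier on these combined grounds. The forecaster inferred that a reaction so costly in energy should have a late transition state. The forecaster thought that the carbon-carbon bond, being the stronger one, would develop at longer range. The bond between the two lone-pair-bearing atoms was expected to wait until the carbon framework had drawn them close, so that the path would run in two stages through its one saddle point.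

Now the path itself. Two conventions come beforehand: by bond order is meant the Wiberg bond order in the IAO basis, and energies are given in electronic energy at B3LYP-D3(BJ)/def2-SVP in the gas phase, unless something else is named, and a barrier is counted from the complex of the two partners. The place to look at is the top of the profile, where the four reacting atoms form a ring of four: 57% into the stretch of the path in which the bonds change, the electronic energy at B3LYP-D3(BJ)/def2-SVP in the gas phase stands at 93.2 kcal/mol above the complex of the two partners; C8-C9 is 1.79 Å long (bond order 0.57), O1-N3 is 2.02 Å long (0.48). For this saddle point the calculation yields a barrier in electronic energy above the complex of the two partners at B3LYP-D3(BJ)/def2-SVP in the gas phase that comes to 93.2 kcal/mol. A single-point energy on the same geometry gives a barrier in electronic energy above the complex of the two partners at ωB97M-V/def2-TZVP//B3LYP-D3(BJ)/def2-SVP in the gas phase that comes to 95.4 kcal/mol. On the height, the blind forecast of 55.0 kcal/mol for the barrier in electronic energy above the complex of the two partners at B3LYP-D3(BJ)/def2-SVP in the gas phase lies 38.2 kcal/mol under the calculated value. The blind forecast that the transition state would be late does not hold: judged by how far the bond changes have come, the transition state is central.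

Beyond the saddle point the two contacts across the ring remain the thing to watch, now near the product end of the stretch: 94% into the stretch of the path in which the bonds change, the electronic energy at B3LYP-D3(BJ)/def2-SVP in the gas phase stands at 74.3 kcal/mol above the complex of the two partners; C8-C9 is 1.60 Å long (bond order 0.90), O1-N3 is 1.82 Å long (0.88). Regarding the number of stages, the blind forecast that the path would run in two stages does not hold: the path has a single stage. The sequence of the two new bonds is the remaining question: the forecast that C8-C9 would change before O1-N3 along the path has the numbers leaning in its favour: they put C8-C9 ahead, though not by enough on every measure for a firm call.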